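Take the ring as drawn, `C[C:5]1=[C:6](c2cccc([N+](=O)[O-])c2)[CH2:7][O:1][S@:3](=O)[CH2:4]1`, and ask what stands on it before anything is computed. It has six members: S3, O1, C7, C6, C5 and C4. C4 and C7 are methylene groups, C4 bonded to S3 and C7 bonded to O1. S3 bears a second oxygen beside O1. C5 bears a methyl group, and C6 bears a phenyl ring with a nitro group in the meta position. The second starting drawing, `C[C:5]1=[C:6](c2cccc([N+](=O)[O-])c2)[CH2:7][O:1][S@@:3](=O)[CH2:4]1`, has the opposite configuration at S3 and is otherwise the same.

What has to happen to these atoms? The step to follow is `C[C:5]1=[C:6](c2cccc([N+](=O)[O-])c2)[CH2:7][O:1][S@:3](=O)[CH2:4]1>>C[C:5]([C:6](c1cccc([N+](=O)[O-])c1)=[CH2:7])=[CH2:4].O=[S:3]=[O:1]`. C4-S3 and C7-O1 break. C4-C5 and C6-C7 each rise to a double bond, O1-S3 rises to a double bond as well, and C5-C6 drops to a single bond.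

Is there a fork at all, when the same bonds change on both paths? There is one by name: the path from the first drawing is called endo, the path from the second is called exo, and on each the reacting atoms form a ring of six atoms at the transition state. The two starting drawings are mirror images, and either enantiomer can take either path.

What could tell two such paths apart? The forecaster reasoned that the methyl and aryl groups were too remote from sulfur to discriminate. The forecaster judged that the sulfur dioxide fragment itself would decide. In the endo shape the sulfinyl oxygen should overlap with the growing pi system at C5 and C6. In the exo shape the sulfur lone pair should repel that pi density. The forecaster expected that the endo path would have the lower barrier, and it guessed a figure for the gap.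

For the energies, the level is ωB97M-V/def2-TZVP//B3LYP-D3(BJ)/def2-SVP in the gas phase and the energies are given in electronic energy, unless something else is named; a barrier is counted from the reactant at its lowest located minimum. The blind forecast that the endo path would have the lower barrier holds: the barrier in electronic energy above the reactant at its lowest located minimum at ωB97M-V/def2-TZVP//B3LYP-D3(BJ)/def2-SVP in the gas phase on the endo path, 22.7 kcal/mol, is lower than that on the exo path, 26.7 kcal/mol. On the width of the gap, the blind forecast of 1.5 kcal/mol for the gap by which the endo path would lie below the other, both barriers taken in electronic energy above the reactant at its lowest located minimum at ωB97M-V/def2-TZVP//B3LYP-D3(BJ)/def2-SVP in the gas phase, came out 2.5 kcal/mol too small.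

A sceptic wants that gap stated on its own. Side by side, the barrier in electronic energy above the reactant at its lowest located minimum at ωB97M-V/def2-TZVP//B3LYP-D3(BJ)/def2-SVP in the gas phase of the exo path lies 4.0 kcal/mol above that of the endo path. The endo path is favoured over the exo path, of the paths computed.

What do the ends of the paths show? Both paths end in `C=C(C)C(=C)c1cccc([N+](=O)[O-])c1` and `O=S=O`. The reaction energy in electronic energy between the separate, relaxed molecules of the two sides at ωB97M-V/def2-TZVP//B3LYP-D3(BJ)/def2-SVP in the gas phase on the endo path, 10.0 kcal/mol, and that on the exo path, 10.0 kcal/mol, are about the same.

That leaves the saddle points, and before reading them one has to know what is being counted. The charges are IAO charges and the bond orders are of Wiberg's kind, in the IAO basis, at B3LYP-D3(BJ)/def2-SVP. Where on the path do they stand? The transition state is central in both paths. Do the two breaking bonds and their end atoms tell the paths apart? The two paths are about the same in the mean share of their change in bond order that the two breaking bonds have made, the charge on C4, the charge on C7 and the charge on O1, all at the transition state.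

What, then, does differ between the two structures? One quantity to ask about is the synchronicity, and the synchronicity at the exo transition state, 0.97, is larger than that at the endo transition state, 0.90. Another is the charge on the sulfur atom, which is outside that comparison: S3 carries a charge of 1.27 e on S3 at the endo transition state, beside a charge of 1.25 e on S3 at the exo transition state.

A careful reader still asks for a second method on the same two structures, and here the barrier in electronic energy above the reactant at its lowest located minimum at B3LYP-D3(BJ)/def2-SVP in the gas phase on the exo path, 21.1 kcal/mol, is higher than that on the endo path, 17.6 kcal/mol.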